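The forecaster's first thought on seeing the two structures was of a plain swap, in which the nitroso group would move from oxygen to carbon and methanol would be left behind. Partner A is `C#[CH:1]`, which bears C1 and H1, and partner B is `C[O:2][N:8]=O`, which bears O2 and N8. As drawn, C1-H1 breaks and O2-N8 breaks, while N8-C1 forms and O2-H1 forms, and all of this happens among the same four atoms, C1, H1, O2 and N8.

The forecaster reasoned that a transition state built on a four-membered ring would be costly, with the bonding around the ring poorly aligned. It expected the carbon side to add to that cost because the hydrogen on a terminal alkyne carbon would be tightly bound. The forecaster thought the alkyne would offer no lone pair or polarizable pi system aimed at the nitrite to ease the approach, but it was mistaken about the pi system, which surrounds the alkyne's axis and can face the nitrite. The forecaster thought the nitrite would help somewhat because its oxygen-nitrogen single bond should be weak. It also reasoned that O2 should be basic enough to accept the proton while the bond to nitrogen loosened. The forecaster concluded that the barrier would be dominated by the ring itself.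

For the geometry, the forecaster pictured H1 sitting between C1 and O2, and it expected the new O2-H1 bond to be still stretched. N8-C1 should form late because N8 would have to swing in as O2-N8 grew longer. That bond should still be long at the transition state. The forecaster concluded that the structure would be neither clearly early nor clearly late, and it expected a central saddle point.

Turning to the calculation, what follows is electronic energy at ωB97M-V/def2-TZVP on geometries from B3LYP-D3(BJ)/def2-SVP in the gas phase wherever nothing else is named, with each barrier counted from the separated molecules. What does the whole swap cost, from one side of the equation to the other? The balance of the step is a reaction energy of 10.1 kcal/mol in electronic energy between the separate, relaxed molecules of the two sides at ωB97M-V/def2-TZVP//B3LYP-D3(BJ)/def2-SVP in the gas phase. And how steep is the climb? The first figure for it is a barrier in electronic energy above the separated molecules at B3LYP-D3(BJ)/def2-SVP in the gas phase that comes to 37.8 kcal/mol. The second is a barrier in electronic energy above the separated molecules at ωB97M-V/def2-TZVP//B3LYP-D3(BJ)/def2-SVP in the gas phase that comes to 47.4 kcal/mol. The blind forecast of 52.0 kcal/mol for the barrier in electronic energy above the separated molecules at ωB97M-V/def2-TZVP//B3LYP-D3(BJ)/def2-SVP in the gas phase was 4.6 kcal/mol too high.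

Where does the energy of the climb go? Bending the two molecules into shape is the obvious place for a chemist to look, and here the electronic distortion energy of partner A at B3LYP-D3(BJ)/def2-SVP in the gas phase, 29.1 kcal/mol, and that of partner B, 28.9 kcal/mol, are about the same. Against that cost stands an electronic interaction energy of -20.1 kcal/mol between the two distorted partners at the transition state at B3LYP-D3(BJ)/def2-SVP in the gas phase. On the orbital side, the gap from the HOMO of partner B to the LUMO of partner A at B3LYP-D3(BJ)/def2-SVP, 8.4 eV, is larger than the gap from the HOMO of partner A to the LUMO of partner B at B3LYP-D3(BJ)/def2-SVP, 5.9 eV.

Now the saddle point itself, starting with the new bond to carbon. The optimised structure has N8-C1 measuring 2.21 Å at the transition state. The forecast of 1.95 Å for N8-C1 was 0.26 Å too short. The new bond to oxygen comes next, with O2-H1 measuring 1.17 Å. The forecast of 1.30 Å for O2-H1 was 0.13 Å too long. At the product end of the path the two new bonds show N8-C1 measuring 1.37 Å at the product end of the path and O2-H1 measuring 0.97 Å.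

The two bonds that break are the other half of the ring. The alkyne side has C1-H1 measuring 1.08 Å at the reactant end of the path and then C1-H1 measuring 1.40 Å at the transition state. The nitrite side has O2-N8 measuring 1.42 Å at the reactant end of the path and then O2-N8 measuring 2.01 Å at the transition state.

A chemist turns next to bond orders and charges, and the bond orders are of Wiberg's kind, in the IAO basis and the charges are IAO charges, at B3LYP-D3(BJ)/def2-SVP. Charge moves only between the partners here: partner B has given up 0.05 e of charge at the transition state, and partner A has taken up 0.05 e of charge at the transition state. For the bonds at the saddle point, the bond order of O2-H1 at the transition state, 0.45, is larger than that of N8-C1, 0.26. On the two bonds that break, the bond order of C1-H1 at the transition state, 0.43, and that of O2-N8, 0.42, are about the same.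

How far has each bond come on its way? N8-C1 has made 22% of its change in bond order at the transition state, while O2-H1 has made 52% of its change in bond order. C1-H1 has made 53% of its change in bond order, and O2-N8 has made 62% of its change in bond order. The hydrogen moves between its two atoms in one motion: along the path C1-H1 and O2-H1 change together. The carbon-nitrogen bond is the remaining question, and along the path N8-C1 lags behind O2-H1. The path has a single stage. On average the four forming and breaking bonds stand at 47% of their change in bond order at the transition state. The blind forecast that the transition state would be central holds: the saddle point is central.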